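`CC(N)[CH:4]([C-:1]=[NH2+:8])[O:9]C`

On the reacting carbon C4 sit a hydrogen, a methoxy group bound through O9, and a side chain whose carbon bears a methyl group and an amino group. Next to C4 stands C1, which has only two neighbours, C4 and N8. As drawn, C1 carries a formal negative charge, and N8, joined to C1 by a double bond and bearing two hydrogens, carries a formal positive charge. The reaction as drawn is `CC(N)[CH:4]([C-:1]=[NH2+:8])[O:9]C>>CC(N)/[CH:4]=[C:1](/[O:9]C)[NH2:8]`. In the product, `C[O:9]/[C:1]([NH2:8])=[CH:4]/C(C)N`, C1 carries the methoxy group and N8 as an amino group, while C4 keeps its hydrogen and the side chain. Comparing the two sides gives the list of changes. The bond C1-O9 forms and the bond C4-O9 breaks, so the methoxy group passes between two bonded carbons. C1-N8 drops to a single bond, and C1-C4 rises to a double bond. The product carries no formal charges. The side chain is the same on both sides. At the transition state three of the labelled atoms, C1, C4 and O9, form a ring, and C1-N8 lies outside it.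

The calculation follows these changes along a path. Barriers are counted from the minimum at the reactant end of the path; unless something else is named they are given in electronic energy, in the gas phase, at B3LYP-D3(BJ)/def2-SVP. By bond order is meant the Wiberg bond order in the IAO basis. For O9 the two bonds to look at are C1-O9 and C4-O9: at 3% of the stretch of the path in which the bonds change the electronic energy at B3LYP-D3(BJ)/def2-SVP in the gas phase is 29.1 kcal/mol above the minimum at the reactant end of the path, with C1-O9 at 2.07 Å (bond order 0.14), C4-O9 at 1.52 Å (0.88). Where on the path does the transition state lie? The transition state comes at 46% of the stretch of the path in which the bonds change, and judged by how far the bond changes have come, the transition state is central. How high does it stand? The climb comes out as a barrier of 52.9 kcal/mol in electronic energy above the minimum at the reactant end of the path at B3LYP-D3(BJ)/def2-SVP in the gas phase. Beside it stands a barrier of 55.9 kcal/mol in electronic energy above the minimum at the reactant end of the path at ωB97M-V/def2-TZVP//B3LYP-D3(BJ)/def2-SVP in the gas phase. The path runs in one stage. Turning to C1-O9 and C4-O9 once more, at 76% of the stretch of the path in which the bonds change the electronic energy at B3LYP-D3(BJ)/def2-SVP in the gas phase is 36.6 kcal/mol above the minimum at the reactant end of the path, with C1-O9 at 1.61 Å (bond order 0.78), C4-O9 at 2.10 Å (0.11). The point at 76% of that stretch is not the path's end: its energy stands 69.0 kcal/mol above the minimum at the product end of the path. The step as a whole has a reaction energy of -32.4 kcal/mol in electronic energy between the minima at the two ends of the path at B3LYP-D3(BJ)/def2-SVP in the gas phase.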